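`CC[C:7]#[N+:4][CH2-:5].C[C:2]#[C:8]c1ccc(F)cc1`

An ethyl group sits on C7 of the ylide, C5 at the other end carries two hydrogens, and the alkyne has a methyl group on C2 and a phenyl ring on C8, with fluorine para to C8 on that ring: `CC[C:7]#[N+:4][CH2-:5].C[C:2]#[C:8]c1ccc(F)cc1>>CC[C:7]1=[N:4][CH2:5][C:2](C)=[C:8]1c1ccc(F)cc1`. The step drawn here, read from left to right, is a 1,3-dipolar cycloaddition of a nitrile ylide to an alkyne.

One reactant is a three-atom unit with C7, N4 and C5 in a row. It is drawn with a positive charge on N4 and a negative charge on C5, and a triple bond joins N4 to C7. C5 is a methylene end. The other reactant is an internal alkyne: C2 and C8 share a triple bond, each carries one carbon substituent, and neither has a hydrogen. Two bonds form. C7-C8 joins the ethyl-bearing end of the ylide to the aryl-bearing alkyne carbon, and C5-C2 joins the methylene end to the methyl-bearing alkyne carbon. C8-C2 goes from a triple bond to a double bond. The charges drawn on N4 and C5 are gone in the product, which is neutral as drawn, and the triple bond between N4 and C7 is a double bond there. The product has a five-membered ring. That ring holds one nitrogen, four carbons and two double bonds, and its one saturated member is the methylene carbon.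

The barriers told here are electronic energies, all at B3LYP-D3(BJ)/def2-SVP; the zero of every barrier is the separated molecules; nothing was optimised in a solvent model: the gas-phase geometries are kept, and the energy in such a model is computed on them as they are. From the gas phase to a conductor-like polarizable continuum model of acetonitrile this step's barrier goes from 6.7 kcal/mol to 8.6 kcal/mol, a shift of +1.9 kcal/mol with the change of medium. Taking the 305 counted steps of the class together, the shifts centre on a median of +1.8 kcal/mol, with eight of ten inside +1.1 kcal/mol to +2.6 kcal/mol; this step is one of the counted; it lies within that span. With a further step of the class in view, the class's rule gives that step's barrier in the conductor-like model of acetonitrile as the one in the gas phase plus 1.8 kcal/mol, in most cases within 0.8 kcal/mol, the farthest that the span runs from its median; what the margin covers is the shift's spread among the counted steps, not a model's error. Taking this step as the case, 6.7 kcal/mol plus 1.8 kcal/mol is 8.5 kcal/mol, while the conductor-like model of acetonitrile gives 8.6 kcal/mol, so that 0.1 kcal/mol lies between the two, inside the margin; without the 1.8 kcal/mol of the rule the gap is 1.9 kcal/mol.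

How often such an estimate holds was counted on some computed cases of the class; for further cases it may hold less often.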